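The forecaster could see the two drawn structures, the list of bonds that change, and the method that was going to be used. It could see no energy, no length and no charge from the calculation. To fix the names, partner A is `C[C:7](C)=[N+:9]=[N-:4]`, which bears N4, C7 and N9, and partner B is `[CH2:6]=[C:5](C)[N+](=O)[O-]`, which bears C5 and C6. As drawn, C7 is the diazo carbon and carries two methyl groups, N9 is the middle nitrogen and N4 the end nitrogen. On the alkene, C5 carries a methyl group and the nitro group, and C6 is a plain methylene end. C7-C6 forms and N4-C5 forms, so a five-membered ring closes, with the two nitrogens next to each other in it.

The forecaster reasoned that C7 is the nucleophilic end of the diazo unit and that its two methyl groups push its electron density up further. It thought that the nitro group pulls electron density away from C6. To the forecaster, a very nucleophilic partner meeting a very electron-hungry alkene should mean that one frontier pair does the work. The transition state was therefore expected to come early. The forecaster argued that the electron flow runs mainly through C7-C6, so this contact should already be fairly short at the top of the hill. It expected N4-C5 to be still long there. For the climb itself the forecaster guessed a low value for a cycloaddition, counted from the complex of the two molecules.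

Now to the optimised saddle point, where the reacting atoms form a ring of five atoms. The carbon-carbon contact comes out as a C7-C6 distance of 2.18 Å at the transition state. The forecast of 2.20 Å for C7-C6 is 0.02 Å longer than the calculated value and counts as a hit. On the other side of the ring the structure shows an N4-C5 distance of 2.45 Å. For this nitrogen-carbon contact, the forecast of 2.75 Å for N4-C5 is 0.30 Å longer than the calculated value.

Lengths are one way to look at the ring, bond orders are another. A word on definitions: the charges are IAO charges and the bond orders are of Wiberg's kind, in the IAO basis, at B3LYP-D3(BJ)/def2-SVP. By that count C7-C6 has covered 36% of the way to its product bond order at the transition state, and N4-C5 has covered 19% of the way to its product bond order. Over both contacts, the two forming bonds have made 28% of their change in bond order on average. As to where on the path the saddle point lies, the blind forecast that the transition state would be early holds: this is an early transition state.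

The frontier orbitals of the two molecules can be set side by side as well: the gap from the HOMO of partner A to the LUMO of partner B at B3LYP-D3(BJ)/def2-SVP, 2.9 eV, is smaller than the gap from the HOMO of partner B to the LUMO of partner A at B3LYP-D3(BJ)/def2-SVP, 7.0 eV.

What remains is the height of the hill. The convention is this: the level is ωB97M-V/def2-TZVP//B3LYP-D3(BJ)/def2-SVP in the gas phase and the energies are given in electronic energy, unless something else is named; a barrier is counted from the complex of the two partners. The product ring lies at a reaction energy in electronic energy between the minima at the two ends of the path at ωB97M-V/def2-TZVP//B3LYP-D3(BJ)/def2-SVP in the gas phase that comes to -38.0 kcal/mol. Getting over the saddle point costs a 9.2 kcal/mol barrier in electronic energy above the complex of the two partners at ωB97M-V/def2-TZVP//B3LYP-D3(BJ)/def2-SVP in the gas phase. The blind forecast of 9.0 kcal/mol for the barrier in electronic energy above the complex of the two partners at ωB97M-V/def2-TZVP//B3LYP-D3(BJ)/def2-SVP in the gas phase lies 0.2 kcal/mol under the calculated value and counts as a hit.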